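When `C[N+:3](=[CH2:6])[N-:7]C(=O)C(F)(F)F` meets `C[C:5]#[C:1]c1ccco1`, which alkyne carbon ends up on N7, the nitrogen that carries the trifluoroacetyl group?

A chemist planning this ring has two drawings on the page and a pencil that cannot choose between them. The molecule with two nitrogens offers a three-atom stretch: the methylene end C6, then N3 with its methyl group, then N7. The other molecule offers a triple bond between C1, which bears the furan ring, and C5, which bears a methyl group. Both ends of the stretch have to find a carbon of that triple bond, and there are two ways to pair them.

Path 2 is `C[N+:3](=[CH2:6])[N-:7]C(=O)C(F)(F)F.C[C:5]#[C:1]c1ccco1>>C[N:3]1[CH2:6][C:1](c2ccco2)=[C:5](C)[N:7]1C(=O)C(F)(F)F`. Here C6-C1 forms and N7-C5 forms. Path 1 is `C[N+:3](=[CH2:6])[N-:7]C(=O)C(F)(F)F.C[C:5]#[C:1]c1ccco1>>C[N:3]1[CH2:6][C:5](C)=[C:1](c2ccco2)[N:7]1C(=O)C(F)(F)F`. Here C6-C5 forms and N7-C1 forms. Each product holds a five-membered ring with two neighbouring nitrogens, and the drawings differ in one thing: which ring carbon next to the acylated nitrogen is present, the one with the methyl group or the one with the furan ring. On either path C6-N3 drops to a single bond and C1-C5 drops to a double bond.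

A word on the yardstick for what comes next: the bond orders are of Wiberg's kind, in the IAO basis and the charges are IAO charges, at B3LYP-D3(BJ)/def2-SVP. Now the open questions. How far have the new bonds come at each transition state? How high is each barrier? Which pairing comes out with the smaller one? And what separates the two transition states?

Start with path 2. Its optimised transition state has lengths of 2.12 Å for C6-C1 and 2.46 Å for N7-C5 at the transition state of path 2. Path 1 has lengths of 2.07 Å for C6-C5 and 2.70 Å for N7-C1 at the transition state of path 1. As for where these structures stand along their paths, the transition state is early in both paths.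

Now the height of each pass. The setting, unless another is named: electronic energy, ωB97M-V/def2-TZVP//B3LYP-D3(BJ)/def2-SVP, the gas phase, with a barrier measured from the separated molecules. With both paths starting from the same pair of molecules, the comparison is direct: from path 2 to path 1 the barrier in electronic energy above the separated molecules at ωB97M-V/def2-TZVP//B3LYP-D3(BJ)/def2-SVP in the gas phase goes up by 3.6 kcal/mol, from 10.2 kcal/mol to 13.8 kcal/mol. On these barriers, path 2 is favoured over path 1, of the paths computed.

What tells the two transition states apart? Take the new bonds one path at a time. At the transition state of path 2, N7-C5 is less advanced than C6-C1. Likewise, at the transition state of path 1, N7-C1 is less advanced than C6-C5.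

Next, the charges, beginning with the three-atom stretch. The two paths are about the same in the charge on C6 and the charge on N7, all at the transition state. That leaves the two alkyne carbons. Path 2 carries -0.12 e on C1 at the transition state of path 2 and 0.02 e on C5. Path 1 carries -0.05 e on C5 at the transition state of path 1 and -0.01 e on C1.

What about the two ring products themselves? Here the calculation compares the two ends of the paths: the reaction energy in electronic energy between the separate, relaxed molecules of the two sides at ωB97M-V/def2-TZVP//B3LYP-D3(BJ)/def2-SVP in the gas phase on path 2, -59.4 kcal/mol, is lower than that on path 1, -56.8 kcal/mol.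

Beside the gap in barriers goes a second comparison: the barrier in electronic energy above the separated molecules at B3LYP-D3(BJ)/def2-SVP in the gas phase on path 1, 6.0 kcal/mol, is higher than that on path 2, 4.6 kcal/mol.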